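The pincer, the carbon monoxide and the other hydride stay on ruthenium on both sides of this step, and the carbon skeleton of the ketone stays whole. Your question: how high is the barrier for the hydride that moves? Begin with the drawing: `c1ccc2c(c1)CCO[C@H]2[C@H]1CCc2ccccc2[C:2]1=[O:4].[RuH2:1]<-1<-2(<-[P](C(C)C)(CC[NH:5]1CC[P]2(C(C)C)C(C)C)C(C)C)<-[C-]#[O+]>>c1ccc2c(c1)CCO[C@H]2[C@H]1CCc2ccccc2[C@H:2]1[O-:4].[RuH+:1]<-1<-2(<-[P](C(C)C)(CC[NH:5]2CC[P]1(C(C)C)C(C)C)C(C)C)<-[C-]#[O+]`. What happens here is the shift of a hydride from a pincer complex of ruthenium to a carbonyl group, as far as the ion pair. At the start the two molecules form a single complex. In the starting complex Ru1 bears carbon monoxide and an amine pincer with two diisopropylphosphino arms. The ketone sits in a six-membered ring fused to a benzene ring, and the carbon beside C2 carries an oxygen-containing ring system. As drawn, C2-H1 forms, and Ru1-H1 breaks. OrbMol v2 (a neural network potential) provided both geometries and energies. C2 is the ketone carbon and O4 its oxygen, while N5 is the pincer amine, and the drawn end has a negative charge on O4 and a positive charge on ruthenium.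

The forecaster had the structures, the type of step, the method and a remark on the start, but no number. The forecaster judged that H1, sitting opposite the other hydride, was long on the metal and ready to leave, and that the phosphine arms and the amine kept ruthenium basic despite the withdrawing carbon monoxide, which pointed to a low barrier. It reasoned that the aryl ring fused to the ketone made C2 a little less electrophilic, and that the bulky group on the alpha carbon and the isopropyl groups crowded the approach, which together raised the barrier modestly. It expected N5-H5 to help most, by hydrogen-bonding to O4 as charge built there and stabilising both the saddle point and the product. It argued that separating charge in the gas phase is normally costly, but that these ions stayed in tight contact, the alkoxide held by N5-H5 and drawn to the cationic metal at its open site. The forecaster judged that the ion pair lay only slightly uphill, reasoning that the lost carbonyl pi bond and metal-hydride bond were roughly repaid by the new carbon-hydrogen bond and the electrostatic contact. It placed the saddle point somewhat late, yet clearly a hydride transfer.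

Now the calculation, starting with the moving hydride. C2-H1 comes to 1.56 Å at the saddle, and the guess for C2-H1 in the transition state, 1.60 Å, lay 0.04 Å too long. Ru1-H1 is 1.80 Å at the transition state, and the guess of 1.87 Å for Ru1-H1 at the transition state came out 0.07 Å too long. The contact with the amine comes next. O4···H5 comes to 1.80 Å at the saddle, and at the transition state N5-H5 stands at 1.04 Å. The remaining lengths and angles follow. At the saddle point O4-C2 comes to 1.26 Å, and the angle Ru1-H1-C2 measures 146° in the transition state. Ru1-N5 is 2.18 Å at the saddle point, and at the saddle point the angle N5-H5-O4 comes to 154°. No bond lengths are given for the start and the end, as too few were checked.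

Then the energies, which answer your question. OrbMol v2 was fitted to ωB97M-V/def2-TZVPD; a small network taught at that level on similar steps corrected the electronic energies. Zero-point energy is not part of the electronic energies, and a hydrogen moves in this step. Counting starts at the starting form, with gas-phase electronic energy. The path passes over a saddle point 15.0 kcal/mol above the start. The barrier counts from one arrangement and conformer of the partners, and a lower one is not ruled out. For the barrier the forecast stood at 9.0 kcal/mol, 6.0 kcal/mol too low. The step ends 12.9 kcal/mol above its start, which leaves 2.1 kcal/mol for the reverse step. On end minus start the forecaster gave 3.0 kcal/mol, which is 9.9 kcal/mol too low. The end of the step deserves a last look. The step ends at an ion pair, in which O4 is held by H5 on N5. The drawing leaves it out, but at the end H1 is still held by Ru1 as well. One barrier of the step, forward or back, lies near the method's error.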